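At the top of the climb, how much of the new three-membered ring is already there?

The step as drawn is `F[C:1]F.C[C:8](C(F)(F)F)=[CH2:6]>>C[C@@:8]1(C(F)(F)F)[C:1](F)(F)[CH2:6]1`. As drawn, from left to right, this step is an addition of a singlet carbene to an alkene (cyclopropanation). Partner A is `F[C:1]F`, which bears C1, and partner B is `[CH2:6]=[C:8](C)C(F)(F)F`, which bears C6 and C8.

Start with what the drawing tells us. C1 holds two fluorine atoms and nothing else. C6 is the methylene end of the double bond, with hydrogens as its only substituents. C8, the other end, carries a methyl group and a trifluoromethyl group. Two bonds form, C1-C6 and C1-C8, and a three-membered ring closes. C6-C8 drops to a single bond.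

The two ends of the double bond carry different groups, and that opens a question: do the two new bonds look alike at the saddle point? The optimised structure there has 1.96 Å for C1-C6 and 2.58 Å for C1-C8 at the transition state.

Length is one measure, and bond order is another. Here, by bond order is meant the Wiberg bond order in the IAO basis, by charge the IAO charge, at B3LYP-D3(BJ)/def2-SVP. How far has each bond come? The same structure carries C1-C6 with a bond order of 0.46 at the transition state, C1-C8 with a bond order of 0.33 and C6-C8 with a bond order of 1.48. On average the two forming bonds stand at 40% of their change in bond order. Does the path pause anywhere on its way to the ring? Along the path the bonds change in one stage, and the transition state is early.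

Which way do electrons run between the partners? The orbitals offer two routes, and the gap from the HOMO of partner B to the LUMO of partner A at B3LYP-D3(BJ)/def2-SVP, 5.5 eV, is smaller than the gap from the HOMO of partner A to the LUMO of partner B at B3LYP-D3(BJ)/def2-SVP, 7.7 eV. As for charge, partner B has given up 0.09 e of charge at the transition state, and partner A has taken up 0.09 e of charge at the transition state.

Now for the energies. Here, energies are given in electronic energy at PBE0-D3(BJ)/def2-TZVP//B3LYP-D3(BJ)/def2-SVP in the gas phase, unless something else is named, and a barrier is counted from the separated molecules. What does it cost to bend each partner into shape? The electronic distortion energy of partner A at B3LYP-D3(BJ)/def2-SVP in the gas phase, 0.7 kcal/mol, is smaller than that of partner B, 5.3 kcal/mol. Against that cost stands an electronic interaction energy of -4.1 kcal/mol between the two distorted partners at the transition state at B3LYP-D3(BJ)/def2-SVP in the gas phase.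

How high is the climb from the starting materials? The calculation puts the step at a barrier of 3.7 kcal/mol at PBE0-D3(BJ)/def2-TZVP//B3LYP-D3(BJ)/def2-SVP in the gas phase, in electronic energy, above the separated molecules. And where does it end? At the close of the path stands the ring `C[C@]1(C(F)(F)F)CC1(F)F`, with a -55.6 kcal/mol reaction energy at PBE0-D3(BJ)/def2-TZVP//B3LYP-D3(BJ)/def2-SVP in the gas phase, in electronic energy, between the separate, relaxed molecules of the two sides.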